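How high is the barrier of the step `[BH3-:8][NH3+:5].CC(=O)OC[C:2](C(F)F)=[O:3]>>[BH2:8][NH2:5].CC(=O)OC[C@@H:2](C(F)F)[OH:3]`, how long are H5-O3 and H5-N5 at its transition state, and where on the path does that transition state lie?

The forecaster saw the structures, the bonds that change, the level and the medium, and it saw no number of the calculation. As drawn, from left to right, this step is a transfer of two hydrogens from an amine borane to a carbonyl group. Partner A is `[BH3-:8][NH3+:5]`, which bears H8, N5, B8 and H5, and partner B is `CC(=O)OC[C:2](=[O:3])C(F)F`, which bears C2 and O3. In partner A, H8 sits on B8 and H5 sits on N5. In partner B, C2 carries a difluoromethyl group and a methylene that bears the ester group, and C2 is doubly bonded to O3. Two bonds form, H5-O3 and H8-C2, and two break, H5-N5 and B8-H8. C2-O3 drops to a single bond.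

The forecaster reasoned that the boron-hydrogen bond was weak and polarised toward hydrogen. It expected the hydride transfer to run ahead of the proton transfer. The forecaster expected both groups on C2 to withdraw electron density, and that this would make C2 unusually electrophilic. It reasoned that O3 would be a poorer proton acceptor for the same reason, and that the proton would be delayed further. The forecaster expected a barrier lower than that of a plain dialkyl ketone. The forecaster pictured the boron-hydrogen bond substantially broken and the new carbon-hydrogen bond largely formed at the transition state. It expected the nitrogen-hydrogen bond to be only modestly stretched and the oxygen-hydrogen bond to be still long. The forecaster concluded that an advanced hydride transfer and a lagging proton transfer would average out to a central transition state.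

The calculation comes next. Barriers are counted from the complex of the two partners; unless something else is named they are given in electronic energy, in the gas phase, at PBE0-D3(BJ)/def2-TZVP//B3LYP-D3(BJ)/def2-SVP. The path has a single stage, and its saddle point carries a single imaginary frequency of 534i cm-1. The overall step comes to a reaction energy of -24.1 kcal/mol in electronic energy between the minima at the two ends of the path at PBE0-D3(BJ)/def2-TZVP//B3LYP-D3(BJ)/def2-SVP in the gas phase.

How high is the climb? The barrier in electronic energy above the complex of the two partners in the gas phase, always with the saddle point and the minima on both sides as optimised at B3LYP-D3(BJ)/def2-SVP, comes to 5.6 kcal/mol at B3LYP-D3(BJ)/def2-SVP, 6.8 kcal/mol at B3LYP-D3(BJ)/def2-TZVP, 6.9 kcal/mol at M06-2X/6-311+G(d,p), 9.2 kcal/mol at ωB97M-V/def2-TZVP and 3.8 kcal/mol at PBE0-D3(BJ)/def2-TZVP. The blind forecast of 22.0 kcal/mol for the barrier in electronic energy above the complex of the two partners at PBE0-D3(BJ)/def2-TZVP//B3LYP-D3(BJ)/def2-SVP in the gas phase lies 18.2 kcal/mol over the calculated value.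

Now the geometry, beginning with the hydrogen that leaves nitrogen. The bond H5-N5 shows an H5-N5 distance of 1.03 Å at the reactant end of the path and then an H5-N5 distance of 1.11 Å at the transition state. The forecast of 1.15 Å for H5-N5 is 0.04 Å longer than the calculated value and counts as a hit. On the side of O3, the optimised structures have an H5-O3 distance of 0.97 Å at the product end of the path and then an H5-O3 distance of 1.45 Å at the transition state. The forecast of 1.55 Å for H5-O3 is 0.10 Å longer than the calculated value and counts as a hit. The other hydrogen, H8, stands between boron and carbon. The bond to boron shows a B8-H8 distance of 1.23 Å at the reactant end of the path and then a B8-H8 distance of 1.35 Å at the transition state. The bond to carbon shows an H8-C2 distance of 1.42 Å and then an H8-C2 distance of 1.11 Å at the product end of the path.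

The charges are IAO charges and the bond orders are of Wiberg's kind, in the IAO basis, at B3LYP-D3(BJ)/def2-SVP. What moves between the partners on the way up? Partner A has given up 0.29 e of charge at the transition state, and partner B has taken up 0.29 e of charge at the transition state. Atom by atom, the boron centre has B8 with a charge of -0.35 e at the reactant end of the path and then B8 with a charge of -0.16 e at the transition state. The carbonyl oxygen has O3 with a charge of -0.39 e at the reactant end of the path and then O3 with a charge of -0.54 e at the transition state. In the frontier orbitals, the gap from the HOMO of partner B to the LUMO of partner A at B3LYP-D3(BJ)/def2-SVP, 7.6 eV, is larger than the gap from the HOMO of partner A to the LUMO of partner B at B3LYP-D3(BJ)/def2-SVP, 6.0 eV.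

Both partners are distorted at the saddle point, and the electronic distortion energy of partner A at B3LYP-D3(BJ)/def2-SVP in the gas phase, 14.7 kcal/mol, and that of partner B, 15.1 kcal/mol, are about the same. Against that cost stands an electronic interaction energy of -36.9 kcal/mol between the two distorted partners at the transition state at B3LYP-D3(BJ)/def2-SVP in the gas phase.

How far has each bond come? At H5 the saddle point has a bond order of 0.66 for H5-N5 at the transition state and a bond order of 0.23 for H5-O3. H5-N5 has made 24% of its change in bond order, and H5-O3 has made 24% of its change in bond order. At H8 it has a bond order of 0.53 for B8-H8 and a bond order of 0.38 for H8-C2. B8-H8 has made 45% of its change in bond order, and H8-C2 has made 41% of its change in bond order. The new carbon-hydrogen bond is less far along than the forecaster pictured. Across the two hydrogens, B8-H8 is further along than H5-N5 at the transition state. On average the four forming and breaking bonds stand at 34% of their change in bond order at the transition state, and the four bonds show a synchronicity of 0.81 at the transition state. As for where the saddle point lies on the path, the blind forecast that the transition state would be central does not hold: this is an early transition state.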